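Difluoromethyl member: `O=[C:3]1[CH2:8][C:2](C(F)F)=[C:4](Cl)[CH2:7][O:6]1>>O=[C:3]=[O:6].FC(F)[C:2](=[CH2:8])[C:4](Cl)=[CH2:7]`

Methoxy member: `CO[C:2]1=[C:4](Cl)[CH2:7][O:6][C:3](=O)[CH2:8]1>>CO[C:2]([C:4](Cl)=[CH2:7])=[CH2:8].O=[C:3]=[O:6]`

The two reactions shown share their class: either one, taken from left to right as drawn, is a retro-hetero-Diels-Alder loss of carbon dioxide from a 3,6-dihydro-2-pyranone to a diene.

One change between the two structures: the group on C2 is difluoromethyl in the difluoromethyl member and methoxy in the methoxy member, attached through its carbon in the first case and through its oxygen in the second. Left-hand side, in each member: one molecule, a six-membered ring running C2, C4, C7, O6, C3, C8, with a carbonyl oxygen on C3 and a double bond between C2 and C4. Right-hand side, in each member: two molecules, carbon dioxide and an open-chain diene with C8 and C7 as its methylene ends. The bond changes are the same in both members. C8-C3 breaks and C7-O6 breaks, and the ring is gone. O6-C3 rises to a double bond, which gives the carbon dioxide. C8-C2 rises to a double bond, C4-C7 rises to a double bond, and C2-C4 drops to a single bond, the central bond of the diene. The changed group sits on C2 on both sides, directly on an atom whose bonds change: C8-C2 and C2-C4 both end there. C8, next to C2, is one end of the broken C8-C3. The broken C7-O6 stands further off, with C4 between C2 and C7.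

Which member has the lower, that is the more negative, reaction energy is said only for differences above 1.0 kcal/mol; what is compared throughout is the electronic reaction energy in the gas phase; reactants and products keep the structures optimised at B3LYP-D3(BJ)/def2-SVP, at whichever level their energy is computed; both reaction energies are defined alike: the difference between the separate, relaxed molecules of the two sides, with the left-hand side subtracted.

The reaction energies at B3LYP-D3(BJ)/def2-SVP are 3.2 kcal/mol (the difluoromethyl member) and -1.4 kcal/mol (the methoxy member): the methoxy member is lower in reaction energy by 4.6 kcal/mol.

The difluoromethyl member's reaction energy at ωB97M-V/def2-TZVP amounts to 1.7 kcal/mol, the methoxy member's to -3.0 kcal/mol: the methoxy member is lower in reaction energy by 4.7 kcal/mol.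

Run the methoxy member's reaction forwards and the difluoromethyl member's backwards, on paper: the energy of that exchange is the methoxy member's reaction energy less the difluoromethyl member's.

Between B3LYP-D3(BJ)/def2-SVP and ωB97M-V/def2-TZVP the shifts in reaction energy are -1.5 kcal/mol for the difluoromethyl member, -1.6 kcal/mol for the methoxy member; the difference between the two changes by 0.1 kcal/mol, from -4.6 kcal/mol to -4.7 kcal/mol.

For this class the count runs over 387 pairs, which draw on 306 reactions: signs aside, the median is 1.3 kcal/mol for a reaction energy's shift and 0.4 kcal/mol for a difference's change, and 1.2 kcal/mol bounds the change in eight pairs out of ten; a lower member can be named at B3LYP-D3(BJ)/def2-SVP in 285 pairs: at ωB97M-V/def2-TZVP the same member is lower in 254, the other in none, and the call is too close in 31; that count includes this pair.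

If the pair is a new one of this class, the difference at ωB97M-V/def2-TZVP can be put equal to the one at B3LYP-D3(BJ)/def2-SVP, a rule that is off by 1.2 kcal/mol or less eight times out of ten; the lower member stays the lower in 254 of 285 pairs that can be ranked; single reaction energies are shifted at least twice as much, 1.3 kcal/mol against 0.4 kcal/mol in the median; agreement between the two settings is counted; the accuracy of either level is a separate matter.

For this pair the rule is off by 0.1 kcal/mol, a miss within the 1.2 kcal/mol that covers eight pairs in ten; at B3LYP-D3(BJ)/def2-SVP as at ωB97M-V/def2-TZVP, the lower reaction energy belongs to the methoxy member.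

How often such an estimate holds was counted on some computed cases of the class; for further cases it may hold less often.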